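`CO[C:3]1=[C:4](O[Si](C)(C)C)[CH2:1][C:9](=O)[O:2][CH2:5]1>>CO[C:3]([C:4](O[Si](C)(C)C)=[CH2:1])=[CH2:5].O=[C:9]=[O:2]`

`CCC(=O)[C:4]1=[C:3](OC)[CH2:5][O:2][C:9](=O)[CH2:1]1>>CCC(=O)[C:4]([C:3](OC)=[CH2:5])=[CH2:1].O=[C:9]=[O:2]`

The two reactions shown share their class: either one, taken from left to right as drawn, is a retro-hetero-Diels-Alder loss of carbon dioxide from a 3,6-dihydro-2-pyranone to a diene.

Same in both members: the left-hand side is one molecule, a six-membered ring with one oxygen in it, and the right-hand side is two molecules, an open-chain diene and carbon dioxide. The ring atoms run C3, C4, C1, C9, O2, C5 and back to C3, with a double bond between C3 and C4, a methoxy group on C3 and a carbonyl oxygen on C9. On the right, C9 and O2 belong to the carbon dioxide, and C5, C3, C4 and C1 make up the chain of the diene. Two bonds are gone: C1-C9 and C5-O2. C1-C4 and C3-C5 each rise to a double bond, O2-C9 rises to a double bond, and C4-C3 drops to a single bond. The one change between the two reactions is the group on C4: the trimethylsiloxy member has the trimethylsiloxy group, bound through its oxygen, and the propanoyl member has the propanoyl group, bound through its carbonyl carbon. On both sides of each reaction that group sits directly on C4, an atom whose bonds change, and C1 and C3 are the neighbours of C4.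

The four numbers rest on the structures optimised at B3LYP-D3(BJ)/def2-SVP; lower means further towards the negative; at 1.0 kcal/mol or less apart, two reaction energies are too close to call; neither the kind of energy nor the medium changes: each number is an electronic reaction energy in the gas phase; a reaction energy is, for both members, the difference between the separate, relaxed molecules of the two sides, left-hand side subtracted from right-hand side.

Taken at B3LYP-D3(BJ)/def2-SVP, the reaction energy is -2.1 kcal/mol in the trimethylsiloxy member's case and 2.9 kcal/mol in the propanoyl member's: a difference of 5.0 kcal/mol, and the trimethylsiloxy member lies lower.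

At ωB97M-V/def2-TZVP the trimethylsiloxy member shows a reaction energy of -3.7 kcal/mol, the propanoyl member one of -0.2 kcal/mol; the trimethylsiloxy member's reaction energy is the lower of the two, by 3.5 kcal/mol.

The propanoyl member's reaction energy less the trimethylsiloxy member's equals the energy of an exchange on paper, in which the propanoyl member's reaction runs forwards and the trimethylsiloxy member's backwards.

From B3LYP-D3(BJ)/def2-SVP to ωB97M-V/def2-TZVP, -1.6 kcal/mol is the shift of the trimethylsiloxy member's reaction energy and -3.1 kcal/mol that of the propanoyl member's; with its sign, the difference is +5.0 kcal/mol before and +3.5 kcal/mol after the change, 1.5 kcal/mol apart.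

The count for this class covers 387 pairs built from 306 reactions: the median shift of a reaction energy is 1.3 kcal/mol in size, the median change of a difference 0.4 kcal/mol; eight in ten differences change by 1.2 kcal/mol or less; a lower member is named at B3LYP-D3(BJ)/def2-SVP in 285 pairs; at ωB97M-V/def2-TZVP that member stays lower in 254, gives way in none, and the call is too close in 31; this pair was itself counted.

On a further pair from this class, the difference at B3LYP-D3(BJ)/def2-SVP serves as the estimate at ωB97M-V/def2-TZVP, to within 1.2 kcal/mol eight times out of ten; in 254 of the 285 ranked pairs the lower member stays the same; the 0.4 kcal/mol of a difference compares with 1.3 kcal/mol for a reaction energy on its own: at least double; the counts compare one setting with the other and give no verdict on either level.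

For this pair the rule is off by 1.5 kcal/mol, a miss outside the 1.2 kcal/mol that covers eight pairs in ten; the ranking is the same both times: the trimethylsiloxy member lies lower at B3LYP-D3(BJ)/def2-SVP and at ωB97M-V/def2-TZVP.

How often such an estimate holds was counted on some computed cases of the class; for further cases it may hold less often.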